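The bonds to be made and broken lie in the reaction as drawn: `c1cc([C@@H:4]([CH2:5][CH:2]=[CH2:9])[CH:3]=[CH2:8])co1>>c1cc(/[CH:4]=[CH:3]/[CH2:8][CH2:9][CH:2]=[CH2:5])co1`. C9-C8 forms. C5-C4 breaks.

As drawn, from left to right, this step is a Cope rearrangement.

What is the reactant? Its reacting atoms make an open chain of six carbons, in the order C8, C3, C4, C5, C2, C9, with a double bond at each end of the chain: one joins C3 to C8, the other joins C2 to C9. C8 and C9 are terminal methylene carbons, C3 and C2 each bear one hydrogen, and C5 is a methylene carbon between C4 and C2.

What sits on the chain beyond hydrogen? Only C4 carries a further group: a furan ring, five-membered with one oxygen, attached through a ring carbon one atom removed from that oxygen. With its hydrogen, the furan ring, C3 and C5, the carbon C4 has four different groups and is drawn as a stereocentre.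

Which other bonds change in the same step? C9-C2 drops to a single bond, and C3-C8 drops to a single bond. C2-C5 rises to a double bond, and C4-C3 rises to a double bond.

What is new in the product? C8 and C9 are now linked as two adjacent methylene carbons, and C5 is the terminal methylene of a new end alkene. The new double bond at C4 stands directly on the furan ring and is drawn trans, and C4 is no stereocentre any longer.

What shape do the reacting atoms take on the way? At the saddle point they form a ring of six atoms, and that ring is a boat.

Geometries from B3LYP-D3(BJ)/def2-SVP; on them electronic energies in the gas phase, barriers from the reactant at its lowest located minimum. From B3LYP/def2-SVP to B3LYP-D3(BJ)/def2-SVP this step's barrier goes from 37.0 kcal/mol to 34.6 kcal/mol: by -2.4 kcal/mol. In its class, 506 steps computed alike, the same change comes to -2.6 kcal/mol in the median and to between -5.0 kcal/mol and -1.6 kcal/mol in eight of ten: this step lies inside that span. In eight of ten or more of these steps the class's median, added to the barrier at B3LYP/def2-SVP, gave the barrier at B3LYP-D3(BJ)/def2-SVP to within 2.4 kcal/mol: on a next step of the class computed alike allow for that much. For this step too the sum came within the allowance: 34.4 kcal/mol, 0.2 kcal/mol from its barrier at B3LYP-D3(BJ)/def2-SVP. For steps of this kind the more reliable ωB97M-V/def2-TZVP puts the barrier about 7 kcal/mol higher than B3LYP-D3(BJ)/def2-SVP does, which would make it about 42 kcal/mol for this step.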